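`CC[C:4]1([O:7][CH:5]=O)C[CH:6]1C`

The bonds at stake are C6-C5, C6-C4, C5-O7 and C4-O7, and all four sit in the drawn reaction `CC[C:4]1([O:7][CH:5]=O)C[CH:6]1C>>CC[C:4](C[CH:6](C)[CH:5]=O)=[O:7]`. A carbon-carbon bond forms, a carbon-carbon bond breaks, a carbon-oxygen bond breaks and a carbon-oxygen single bond becomes a double bond: this step and the other members of its class, steps that start from one molecule, taken from two public data sets and computed anew, share this pattern of bonds. Of a structure only the changing bonds, and which of them have an atom in common, decide on membership; 10 non-hydrogen atoms is the largest member's size. The starting material `CC[C:4]1([O:7][CH:5]=O)C[CH:6]1C` is the formate ester of a cyclopropanol. Its three-membered ring is made up of C4, C6 and one unlabelled methylene carbon, and C4 and C6 are bonded directly to each other. C4 is the ring carbon that carries the oxygen: it bears an ethyl group and O7 and has no hydrogen. C6 bears a methyl group and one hydrogen. O7 links C4 to C5, the formyl carbon, and C5 bears one hydrogen and another oxygen, doubly bonded to it. The formyl carbon C5 has to move from O7 to C6: C5-O7 breaks and C6-C5 forms. C6-C4 breaks as well, and that opens the three-membered ring. C4-O7 rises to a double bond. The product `CC[C:4](=[O:7])C[CH:6](C)[CH:5]=O` is an open chain with a ketone at C4, whose oxygen is O7, and an aldehyde at C5, which is now bonded to C6. Counted from the minimum at the reactant end of the path: electronic energies, gas phase, geometries from B3LYP-D3(BJ)/def2-SVP throughout. The barrier of this step: 60.7 kcal/mol at B3LYP-D3(BJ)/def2-SVP; 63.8 kcal/mol at ωB97M-V/def2-TZVP; the move, +3.1 kcal/mol. For that change the class's median is +3.0 kcal/mol over 107 steps computed alike; eight of ten lie between +0.7 kcal/mol and +5.0 kcal/mol; this step lies inside that span. The barrier at ωB97M-V/def2-TZVP of a next step computed alike is estimated by its barrier at B3LYP-D3(BJ)/def2-SVP with the class's median added, give or take 2.3 kcal/mol: in the class itself that held for eight of ten or more of the steps. With nothing added this step's barriers at B3LYP-D3(BJ)/def2-SVP and at ωB97M-V/def2-TZVP lie 3.1 kcal/mol apart; once the median is added the distance is 0.1 kcal/mol (the sum: 63.7 kcal/mol): within the allowance. The 107 steps counted include this step.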